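What exactly changes in this step, atom by atom, and what becomes of its barrier?

Start with the groups on the reactant, `C[C:4]#[N+:3][CH-:2]/[C:1](C)=[C:9](/Cl)[CH3:8]`. C4 carries a methyl group and a triple bond to N3. C9 carries a chlorine atom and the methyl carbon C8, which holds H8, and C1 between C9 and C2 carries a further methyl group. The product is `C/[CH:4]=[N:3]/[CH:2]=[C:1](/C)[C:9](Cl)=[CH2:8]`.

The step drawn here, read from left to right, is a [1,6] shift of hydrogen from a methyl group, cis to the dipole on the far carbon of the vinyl group, to the nitrile carbon of a C-vinyl nitrile ylide, giving a 2-azatriene.

H8 passes from C8 to C4: the H8-C8 bond breaks and the H8-C4 bond forms. C8-C9 rises to a double bond, which makes C8 a methylene end. C9-C1 drops to a single bond, and C1-C2 rises to a double bond. The triple bond at N3 is drawn double in the product. N3 bears a positive formal charge and C2 a negative one in the reactant; the product carries none.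

The barriers told here are electronic energies, all at B3LYP-D3(BJ)/def2-SVP; no structure was relaxed in a solvent model: each such model acts on the gas-phase geometries as they are; as its zero a barrier has the reactant at its lowest located minimum. This step's barrier is 12.5 kcal/mol in the gas phase and 13.5 kcal/mol in a conductor-like polarizable continuum model of acetonitrile: a change of +1.0 kcal/mol. In the class as counted, 166 steps, the same change of medium shifts the barrier by +1.2 kcal/mol in the median, and by +0.8 kcal/mol to +1.5 kcal/mol in eight of ten; this step, itself counted, lies within that span. If a further step of this class is in question, the class's rule gives that step's barrier in the conductor-like model of acetonitrile as the one in the gas phase plus 1.2 kcal/mol; the margin that goes with the estimate is 0.4 kcal/mol, the farthest that the span runs from its median; the margin speaks of the shift alone and leaves open whether the continuum model is right. With this step's own numbers the rule reads 12.5 kcal/mol plus 1.2 kcal/mol, or 13.7 kcal/mol; in the conductor-like model of acetonitrile the calculation finds 13.5 kcal/mol, so that 0.2 kcal/mol lies between the two, inside the margin; the barrier in the gas phase, left as it is, lies 1.0 kcal/mol from the value computed in the conductor-like model of acetonitrile.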